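`[c:10]1([c:8]([n:1]c(-c2ccccc2)[n:2]1[CH2:12]OC)-[c:6]1ccc(F)c[cH:3]1)-[c:9]1[c:7]2[cH:4]c[nH]c2nc[cH:5]1`

Start with the rings. You have a central imidazole, whose carbon C10 is joined by a single bond to carbon C9 of an azaindole, a pyridine ring fused to a pyrrole ring. Around the imidazole sit further groups: a methoxymethyl group on N2, a fluorophenyl ring on C8 through the bond C8-C6, and a plain phenyl ring on the carbon between N1 and N2. Here is the whole molecule, with its labels. `[c:10]1([c:8]([n:1]c(-c2ccccc2)[n:2]1[CH2:12]OC)-[c:6]1ccc(F)c[cH:3]1)-[c:9]1[c:7]2[cH:4]c[nH]c2nc[cH:5]1` The moving part is the bond C10-C9: hold the imidazole still and let the azaindole swing about it. No bond forms or breaks: this is a biaryl-type turn through the plane. What must you watch as it swings? Next to the axis, N2 bears a methylene carbon, C8 bears an aryl ring, C7 belongs to a fused ring and C5 bears a hydrogen. Where do the numbers come from? The neural network potential OrbMol v2 gave both energies and geometries.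

The forecaster saw only the drawing and the motion, and began by noting that both sides of the moving bond were crowded, with the methoxymethyl group and the fluorophenyl ring on the imidazole side, and with H5 on C5 and a pyrrole hydrogen, H4, pointing into the bay like a peri hydrogen on the other. Neither side could tolerate coplanarity, the forecaster reasoned, and the start had to lie well out of plane, with some residual tilt as the fluorophenyl ring stacked slightly against the bicycle and the methylene hydrogens settled against it. In the flat form, the methylene on N2 was pictured pressed against H5, while the ipso carbon C6 was driven into H4 across the bay, and that second contact looked the worst. To ease it, the forecaster had the fluorophenyl ring turn edge-on and the methoxymethyl group rotate. Both substituents were also expected to bend away in the plane, and the central bond to stretch. The imidazole splayed its substituents outward, which offered some relief, and a little conjugation returned when flat. Even so, two clashes at once, one of them of the peri type, seemed to promise a substantial barrier.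

Now turn to what the calculation found. Which atoms meet in the passage? At the transition state N2 faces C5 and C8 faces C7. How far do the two rings travel? The angle between the two ring planes goes from about 55° in the form it leaves to 5° at the saddle and to about 55° in the form it reaches. The guess of 76° for the twist at the start was about 21° too wide. And the contacts at each edge? Where N2 passes C5, the nearest approach is H12···H5 at 1.77 Å. Where C8 passes C7, C6···H4 closes to 2.30 Å in the transition structure. What does the frame do? C10-C9 moves from 1.47 Å through 1.48 Å at the transition state to 1.47 Å. The angle C10-C9-C5 is 123° in the form it leaves, 119° in the transition structure and 122° in the form it reaches. The dihedral angle N2-C10-C9-C7 measures -176° at the saddle point. Does anything else move? The group joined through C8-C6 turns as well.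

The measure is gas-phase electronic energy, from the starting form, where nothing else is named. The passage costs a 15.8 kcal/mol barrier in electronic energy. A single starting conformer lies behind the barrier. The guess for the barrier in electronic energy, 18.0 kcal/mol, turned out 2.2 kcal/mol too high. Beside it you can set 16.9 kcal/mol as the free energy of activation at 298 K (low modes treated after Grimme). The potential imitates ωB97M-V with def2-TZVPD. And how do the two ends compare? The end lies at 0.2 kcal/mol in electronic energy against the start, which counts as level. The free energy of the step at 298 K comes to -0.1 kcal/mol. The passage with N2 facing C7 was not computed.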